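Two small molecules on the page: `O=C1CC[N+:6](=[CH2:5])[N-:9]1.O=C(C(F)(F)F)[CH:7]=[CH2:8]>>O=C1CC[N:6]2[CH2:5][C@@H:7](C(=O)C(F)(F)F)[CH2:8][N:9]12`.

The forecaster's first thought on these structures was that N9 should be the nucleophilic end of the dipole, with its negative charge partly spread into the ring carbonyl. C5 would be the electrophilic end, sitting beside the positive nitrogen N6.

The step drawn here, read from left to right, is a 1,3-dipolar cycloaddition of an azomethine imine to an alkene.

Partner A is `[CH2:5]=[N+:6]1CCC(=O)[N-:9]1`, which bears C5, N6 and N9, and partner B is `[CH2:8]=[CH:7]C(=O)C(F)(F)F`, which bears C7 and C8.

Partner A is built on a five-membered ring. N6 and N9 sit next to each other in that ring, C5 hangs on N6 as a methylene end, and N9 is also bonded to the ring carbonyl carbon. Partner B carries the trifluoroacetyl group on C7, and C8 is its terminal methylene. Two bonds form, C5-C7 and N9-C8. C5-N6 drops to a single bond, and so does C7-C8. The product holds two five-membered rings that share one edge.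

The forecaster judged C8 to be strongly electrophilic, given the ketone with its trifluoromethyl group. It reasoned that the dipole would act mainly as a nucleophile toward a very electron-poor alkene. The forecaster expected N9-C8 to run ahead of C5-C7 at the saddle point, with the nitrogen-carbon distance the shorter of the two. The forecaster argued that a charged, strongly polarized dipole meeting this carbonyl should bring the barrier down, compared with an unactivated alkene. It reasoned that so strong an electronic match should let bonding begin at long separations, and that the transition state would lie early on the path.

Now for the structure itself. In the calculation, the path runs in one stage. The optimised saddle point has N9-C8 at 1.89 Å at the transition state. The forecast of 2.05 Å for N9-C8 was 0.16 Å too long. At the carbon end of the new ring, the structure shows C5-C7 at 2.70 Å. The forecast of 2.45 Å for C5-C7 was 0.25 Å too short. For comparison, the finished product has N9-C8 at 1.45 Å at the product end of the path and C5-C7 at 1.56 Å.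

Distances give only the shape, so the bonding comes next. The charges are IAO charges and the bond orders are of Wiberg's kind, in the IAO basis, at B3LYP-D3(BJ)/def2-SVP. The two forming bonds carry a bond order of 0.50 for N9-C8 at the transition state and a bond order of 0.14 for C5-C7. The two bonds drawn double in the partners carry a bond order of 1.56 for C5-N6 and a bond order of 1.36 for C7-C8. How far has each forming bond come? N9-C8 stands at 49% of its change in bond order, and C5-C7 stands at 14% of its change in bond order. The two forming bonds have made 32% of their change in bond order on average. The blind forecast that the transition state would be early holds: the saddle point is early. Along the path C5-C7 lags behind N9-C8, with a synchronicity of 0.46 at the transition state.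

Charge moves between the molecules on the way up. Partner A has given up 0.26 e of charge at the transition state, and partner B has taken up 0.26 e of charge at the transition state. Atom by atom, the path starts with N9 with a charge of -0.34 e at the reactant end of the path and reaches N9 with a charge of -0.23 e at the transition state. On the alkene side it starts with C7 with a charge of -0.23 e at the reactant end of the path and reaches C7 with a charge of -0.31 e at the transition state.

The separate molecules can be looked at as well. On the orbital side, partner A offers the HOMO of partner A at -6.2 eV at B3LYP-D3(BJ)/def2-SVP, and partner B offers the LUMO of partner B at -2.7 eV at B3LYP-D3(BJ)/def2-SVP. The gap from the HOMO of partner B to the LUMO of partner A at B3LYP-D3(BJ)/def2-SVP, 6.2 eV, is larger than the gap from the HOMO of partner A to the LUMO of partner B at B3LYP-D3(BJ)/def2-SVP, 3.6 eV.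

Energies come next, and the level is ωB97M-V/def2-TZVP//B3LYP-D3(BJ)/def2-SVP in the gas phase, the energies are given in electronic energy and a barrier is counted from the complex of the two partners, unless something else is named. The path computed for this step runs through the exo saddle point, though the endo one is lower in energy. Each molecule has to bend out of its resting shape to reach the saddle point, and the electronic distortion energy of partner A at B3LYP-D3(BJ)/def2-SVP in the gas phase, 4.0 kcal/mol, is smaller than that of partner B, 11.0 kcal/mol. Against that cost stands an electronic interaction energy of -18.9 kcal/mol between the two distorted partners at the transition state at B3LYP-D3(BJ)/def2-SVP in the gas phase. The step as a whole comes with a -35.2 kcal/mol reaction energy between the minima at the two ends of the path, in electronic energy at ωB97M-V/def2-TZVP//B3LYP-D3(BJ)/def2-SVP in the gas phase. The calculation gives a barrier of 7.6 kcal/mol above the complex of the two partners, in electronic energy at ωB97M-V/def2-TZVP//B3LYP-D3(BJ)/def2-SVP in the gas phase for the climb to the saddle point. The blind forecast of 12.5 kcal/mol for the barrier in electronic energy above the complex of the two partners at ωB97M-V/def2-TZVP//B3LYP-D3(BJ)/def2-SVP in the gas phase was 4.9 kcal/mol too high.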